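Good, let's start at the reactant end of the path, where every bond is still as drawn and you have two partners on the board. Here is the step, with the reacting atoms labelled: `C1CC1/[CH:7]=[S+:9]/[O-:3].CC(=O)[C:2]#[CH:1]>>CC(=O)[C:2]1=[CH:1][C@@H:7](C2CC2)[S:9][O:3]1`. As drawn, from left to right, this step is a 1,3-dipolar cycloaddition of a sulfine (a thiocarbonyl oxide) to an alkyne.

Take the partners one at a time. What do you see in `[O-:3]/[S+:9]=[CH:7]/C1CC1`? A chain of three atoms: C7, S9 and O3. C7 carries one hydrogen and a cyclopropyl ring and is double-bonded to S9; S9 bears a formal positive charge and O3 a formal negative one. And in `[CH:1]#[C:2]C(C)=O`? A terminal triple bond between C1 and C2, with a hydrogen on C1 and an acetyl group on C2.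

Now go to the right-hand side of the arrow, to `CC(=O)[C:2]1=[CH:1][C@@H:7](C2CC2)[S:9][O:3]1`. Count round the new ring and you pass C2, C1, C7, S9 and O3: five atoms. Which bonds make that ring? Compare the two sides and you can read it off. C7-C1 forms, and O3-C2 forms. C7-S9 drops to a single bond, and C1-C2 drops to a double bond. S9 and O3 are bonded on both sides of the arrow, and the formal charges are gone from the drawing. The acetyl group stays on C2, and the cyclopropyl ring stays on C7, which now has four different neighbours: hydrogen, the cyclopropyl ring, S9 and C1.

So you have three questions to carry along the path. Where does the transition state lie? How high is it? And do the two new bonds change together or one after the other?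

Two conventions first. Barriers are counted from the complex of the two partners; unless something else is named they are given in electronic energy, in the gas phase, at B3LYP-D3(BJ)/def2-SVP. Bond orders are Wiberg bond orders in the IAO basis.

Now put your eye on the two distances in play, C7 to C1 and O3 to C2, and on the energy beside them. 1% into the stretch of the path in which the bonds change, the electronic energy at B3LYP-D3(BJ)/def2-SVP in the gas phase stands at 8.1 kcal/mol above the complex of the two partners; C7-C1 is 2.60 Å long (bond order 0.07), O3-C2 is 2.63 Å long (0.04).

Keep walking. Where is the top of the climb? The transition state lies at 35% of the stretch of the path in which the bonds change. Judged by how far the bond changes have come, the transition state is early. And how high is it? Its height comes out as a barrier of 16.5 kcal/mol in electronic energy above the complex of the two partners at B3LYP-D3(BJ)/def2-SVP in the gas phase. Beside that stands a barrier of 23.6 kcal/mol in electronic energy above the complex of the two partners at ωB97M-V/def2-TZVP//B3LYP-D3(BJ)/def2-SVP in the gas phase.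

Now the third question: which of the two new bonds goes first? Along the path C7-C1 changes before O3-C2. At what place on the path does each bond reach its midway mark? C7-C1 is half changed at 40% of the stretch of the path in which the bonds change, and O3-C2 is half changed at 62% of that stretch.

Now take the two bonds once more, at the last point we will look at, and set their lengths and bond orders beside the ones you saw at the start. 99% into the stretch of the path in which the bonds change, the electronic energy at B3LYP-D3(BJ)/def2-SVP in the gas phase stands at 35.8 kcal/mol below the complex of the two partners; C7-C1 is 1.55 Å long (bond order 0.99), O3-C2 is 1.41 Å long (0.99). At 99% of that stretch the path is not yet at its end: the energy there lies 22.5 kcal/mol above the minimum at the product end of the path. The whole step has a -58.3 kcal/mol reaction energy in electronic energy between the minima at the two ends of the path at B3LYP-D3(BJ)/def2-SVP in the gas phase. The def2-SVP basis is too small for the bonds of oxidised sulfur. B3LYP-D3(BJ)/def2-SVP puts this step's reaction energy too low: on the same geometries ωB97M-V/def2-TZVP gives -49.1 kcal/mol.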